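`CC(=O)/[CH:2]=[N+:8](/C)[O-:4].COC(=O)O[CH:9]=[CH2:3]`

Notes to self on this step, so I can pick it up again later.

Groups on the reacting atoms. C2 carries an acetyl group and one hydrogen, and it is double-bonded to N8. N8 carries a methyl group and O4, with a formal positive charge on N8 and a formal negative charge on O4. In the other partner, C9 carries the methoxycarbonyloxy group through its oxygen, and C3 is a methylene end.

The step as drawn: `CC(=O)/[CH:2]=[N+:8](/C)[O-:4].COC(=O)O[CH:9]=[CH2:3]>>COC(=O)O[C@H:9]1[C@@H:2](C(C)=O)[N:8](C)[O:4][CH2:3]1`

The step drawn here, read from left to right, is a 1,3-dipolar cycloaddition of a nitrone to an alkene.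

Reading the two sides: C2-C9 forms and O4-C3 forms. C2-N8 drops to a single bond, and so does C9-C3. The product has a five-membered ring running C9, C2, N8, O4, C3, so the acetyl group and the methoxycarbonyloxy group end up on neighbouring ring carbons, and the formal charges are gone.

The saddle point and the minima on both sides were optimised at B3LYP-D3(BJ)/def2-SVP. The saddle point is exo, with the acetyl carbonyl group s-trans to the C2-N8 bond, and there the reacting atoms form a ring of five atoms. Every other level here is a single point on those structures.

Open questions for this one saddle point: how high is the barrier, how large is the reaction energy, and how far does each number differ from level to level?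

Energies are given in electronic energy at B3LYP-D3(BJ)/def2-SVP in the gas phase and a barrier is counted from the separated molecules, unless something else is named.

For the step as drawn, the calculation gives a barrier of 9.1 kcal/mol above the separated molecules, in electronic energy at B3LYP-D3(BJ)/def2-SVP in the gas phase. Between the two ends of the step it has a -26.0 kcal/mol reaction energy between the separate, relaxed molecules of the two sides, in electronic energy at B3LYP-D3(BJ)/def2-SVP in the gas phase.

Now a change of basis set alone, on the same structures. This single point puts the step at a barrier of 15.3 kcal/mol above the separated molecules, in electronic energy at B3LYP-D3(BJ)/def2-TZVP//B3LYP-D3(BJ)/def2-SVP in the gas phase. Against the geometry's own level, going from B3LYP-D3(BJ)/def2-SVP to B3LYP-D3(BJ)/def2-TZVP//B3LYP-D3(BJ)/def2-SVP, in electronic energy in the gas phase, raises the barrier, counted from the separated molecules, by 6.2 kcal/mol. The two ends of the step now stand at a -18.2 kcal/mol reaction energy between the separate, relaxed molecules of the two sides, in electronic energy at B3LYP-D3(BJ)/def2-TZVP//B3LYP-D3(BJ)/def2-SVP in the gas phase.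

Last comes a different functional with its own basis set, again as a single point. Here the calculation has a barrier of 15.3 kcal/mol above the separated molecules, in electronic energy at ωB97X-D/6-311+G(d,p)//B3LYP-D3(BJ)/def2-SVP in the gas phase. Set against the geometry's own level, going from B3LYP-D3(BJ)/def2-SVP to ωB97X-D/6-311+G(d,p)//B3LYP-D3(BJ)/def2-SVP, in electronic energy in the gas phase, raises the barrier, counted from the separated molecules, by 6.2 kcal/mol. For the two ends of the step, this single point yields a -28.2 kcal/mol reaction energy between the separate, relaxed molecules of the two sides, in electronic energy at ωB97X-D/6-311+G(d,p)//B3LYP-D3(BJ)/def2-SVP in the gas phase.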